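`O=C(Nc1cccc(Nc2ncnc3ccc(-c4ccc(Cl)nc4)cc23)c1)[CH:8]=[CH2:3].C[C:6](C)C`

I begin with the bonds C3-C6 and C3-C8, and I read them off the reaction as drawn: `O=C(Nc1cccc(Nc2ncnc3ccc(-c4ccc(Cl)nc4)cc23)c1)[CH:8]=[CH2:3].C[C:6](C)C>>C[C:6](C)(C)[CH2:3][CH:8]C(=O)Nc1cccc(Nc2ncnc3ccc(-c4ccc(Cl)nc4)cc23)c1`. C3-C6 forms. C3-C8 drops to a single bond. No bond is drawn as breaking. I place the atoms next. C6 is the central carbon of the tert-butyl radical, `C[C](C)C`. C3 is the methylene end of the substrate, `[CH2:3]=[CH:8]C(=O)Nc1cccc(Nc2ncnc3ccc(-c4ccc(Cl)nc4)cc23)c1`. C8 is the neighbouring carbon, and it carries the carbonyl group. Every other atom of the substrate stands unlabelled, and I leave those atoms aside. In the product, `C[C:6](C)(C)[CH2:3][CH:8]C(=O)Nc1cccc(Nc2ncnc3ccc(-c4ccc(Cl)nc4)cc23)c1`, C8 is the radical carbon. Two reactants have become one molecule. A neural network potential, OrbMol v2, did the calculation.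

The drawing shows an addition of a carbon radical to the methylene end of an alkene that bears a carbonyl group.

Now I write down what is open. How high is the saddle point? From which zero do I count it? What happens to the number when I change the kind of energy? Where does the step go?

I fix the convention now: numbers mean electronic energy, gas phase, with barriers from the separated molecules, where nothing else is named.

I take the barrier as the convention defines it. For this step the calculation finds a barrier that comes to -3.1 kcal/mol above the separated molecules, in electronic energy. Only one starting conformer was followed. I keep that saddle point and change the zero: counted from the complex of the two partners the barrier in electronic energy is 7.9 kcal/mol higher than counted from the separated molecules. The same saddle point carries a barrier that comes to 4.8 kcal/mol above the complex of the two partners, in electronic energy. Counted from the separated molecules this barrier is negative: the two first bind to the complex, and the saddle point still lies below where they started. A class correction from DFT has the separated reactants raised by four tenths of a kcal/mol.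

Free energy is my next kind, and it needs one definition. The treatment of low modes after Grimme gives each vibration an entropy between that of a harmonic oscillator and that of a free rotor, the softer the vibration the closer to the rotor, while zero-point energy and enthalpy stay harmonic. With that treatment, free energy (Grimme, 1 atm) in place of electronic energy raises the barrier, counted from the separated molecules, by 14.8 kcal/mol. The saddle point now carries a barrier that comes to 11.7 kcal/mol above the separated molecules, in free energy (Grimme, 1 atm).

I switch the standard state and keep everything else. Free energy (low modes after Grimme, 1 M) in place of electronic energy raises the barrier, counted from the separated molecules, by 12.9 kcal/mol. On this footing I write down a barrier that comes to 9.8 kcal/mol above the separated molecules, in free energy (Grimme, 1 M).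

One question remains open, and I turn to the product side. The step has a -22.0 kcal/mol reaction energy between the minima at the two ends of the path, in electronic energy. The potential copies ωB97M-V/def2-TZVPD.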